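`CO[C:4]1=[C:2](OC)[CH2:6][C:5](=O)[O:7][CH2:3]1>>CO[C:4]([C:2](OC)=[CH2:6])=[CH2:3].O=[C:5]=[O:7]`

`CO[C:4]1=[C:2](F)[CH2:6][C:5](=O)[O:7][CH2:3]1>>CO[C:4]([C:2](F)=[CH2:6])=[CH2:3].O=[C:5]=[O:7]`

Each of the two reactions drawn here, read from left to right, is a retro-hetero-Diels-Alder loss of carbon dioxide from a 3,6-dihydro-2-pyranone to a diene.

A single substituent separates the two reactants: C2 carries a methoxy group in the methoxy member and a fluorine atom in the fluoro member. The rest of the drawing is shared. Each reactant is a six-membered cyclic ester. Its ring runs from the carbonyl carbon C5 through the ring oxygen O7 to the methylene carbon C3, then over C4 and C2, which are joined by the ring's double bond, to the methylene carbon C6, which closes back on C5. C4 bears a methoxy group in both members. In both reactions two bonds break, C6-C5 and C3-O7, and no bond forms between atoms that were unbonded. C6-C2 rises to a double bond, C4-C3 rises to a double bond, O7-C5 rises to a double bond, and C2-C4 drops to a single bond. The changed group stands on C2, an atom outside both breaking bonds. C2 is bonded to C6, one end of the breaking bond C6-C5. C5, O7 and the carbonyl oxygen make up the carbon dioxide. The other product is an open-chain diene with C6 and C3 as its methylene ends, and its inner carbons C2 and C4 keep their substituents.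

Both members' barriers are counted from the reactant at its lowest located minimum; at 1.0 kcal/mol or less a gap counts as too close to call; the kind of energy and the medium stay the same throughout: electronic energy, in the gas phase; no structure is optimised anew for either level: the geometries are those of B3LYP-D3(BJ)/def2-SVP.

The barriers at B3LYP-D3(BJ)/def2-SVP are 32.0 kcal/mol for the methoxy member and 39.8 kcal/mol for the fluoro member: the two lie 7.8 kcal/mol apart, and the methoxy member has the lower barrier.

At ωB97M-V/def2-TZVP the calculation gives 35.9 kcal/mol for the methoxy member and 44.3 kcal/mol for the fluoro member; between the two lies a gap of 8.4 kcal/mol, the methoxy member being the lower.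

The barriers move by +3.9 kcal/mol for the methoxy member and by +4.5 kcal/mol for the fluoro member between B3LYP-D3(BJ)/def2-SVP and ωB97M-V/def2-TZVP; with its sign, as the fluoro member's barrier less the methoxy member's, the gap reads +7.8 kcal/mol and then +8.4 kcal/mol: a move of 0.6 kcal/mol.

Over 387 counted pairs, made of 306 reactions of this class, the same change of level moves a barrier by 5.7 kcal/mol in the median and a pair's gap by 0.6 kcal/mol, sizes without sign; eight of ten gaps move by 1.3 kcal/mol or less; the order that is called at B3LYP-D3(BJ)/def2-SVP, in 267 pairs, stands at ωB97M-V/def2-TZVP in 226, is turned round in none and is too close to call in 41; this pair is among those counted.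

With a further pair of the class in view, carry the gap over from B3LYP-D3(BJ)/def2-SVP to ωB97M-V/def2-TZVP unchanged and allow 1.3 kcal/mol, which covers eight cases of ten; a single barrier is another matter: its median move, 5.7 kcal/mol, is at least twice the gap's, 0.6 kcal/mol; how true either level is lies outside these numbers.

For this pair the gap's move is 0.6 kcal/mol: within the 1.3 kcal/mol that covers eight cases of ten; the methoxy member has the lower barrier at B3LYP-D3(BJ)/def2-SVP and at ωB97M-V/def2-TZVP alike: the order holds.

How often such an estimate holds was counted on some computed cases of the class; for further cases it may hold less often.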